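I start with what is drawn. The reactant is `C[C@H](O)C(=O)N=C(N)N`, with labels `C[C@H:4](O)[C:5](=O)[N:1]=[C:6](N)N`. C4 is a stereocentre. It carries a methyl group, a hydroxyl group and a hydrogen, and it is bonded to C5. C5 is a carbonyl carbon, bonded to N1. N1 is doubly bonded to C6. C6 carries two amino groups. So the chain of reacting atoms runs C4, C5, N1, C6.

Now the product, `C[C@H:4](O)[C:6](N)(N)[N:1]=[C:5]=O`. C4 sits on C6 there. C6 has four single bonds: to C4, to N1 and to the two amino nitrogens. C5 keeps its oxygen and is doubly bonded to N1. I list the changes. C4-C6 forms. C4-C5 breaks. C5-N1 rises to a double bond. C6-N1 drops to a single bond. The reacting atoms form a ring of four atoms at the transition state.

What would one expect from the drawings alone? The forecaster reasoned that the migrating carbon must bridge two centres with a nitrogen between them. It reasoned that the bond given up is a strong carbon-carbon bond to a carbonyl carbon, so the barrier should be very high. The forecaster judged the product side unattractive, and it therefore expected a late transition state. It thought that the breaking of the old bond would run ahead of the making of the new one. The forecaster assumed no intermediate, so the path should run in a single stage.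

Now I walk the path. Two conventions before any number. On energies: unless something else is named, an energy here is an electronic energy at B3LYP-D3(BJ)/def2-SVP in the gas phase, and a barrier is counted from the minimum at the reactant end of the path. On the bonds: bond orders are Wiberg bond orders in the IAO basis and charges are IAO charges.

I stop on the reactant side and look at how C4 stands between its two carbon partners: at 23% of the stretch of the path in which the bonds change the electronic energy at B3LYP-D3(BJ)/def2-SVP in the gas phase is 45.1 kcal/mol above the minimum at the reactant end of the path, with C4-C6 at 2.59 Å (bond order 0.01), C4-C5 at 1.96 Å (0.69).

Next I want the top. Where does it lie? In the calculation the transition state comes at 58% of the stretch of the path in which the bonds change. The position, then: the blind forecast that the transition state would be late does not hold: judged by how far the bond changes have come, the transition state is central.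

How high is it? The climb comes out as a 61.0 kcal/mol barrier in electronic energy above the minimum at the reactant end of the path at B3LYP-D3(BJ)/def2-SVP in the gas phase. A single point on the same geometry yields a 63.8 kcal/mol barrier in electronic energy above the minimum at the reactant end of the path at ωB97M-V/def2-TZVP//B3LYP-D3(BJ)/def2-SVP in the gas phase. The blind forecast of 62.0 kcal/mol for the barrier in electronic energy above the minimum at the reactant end of the path at B3LYP-D3(BJ)/def2-SVP in the gas phase came out 1.0 kcal/mol too high, which counts as a hit.

I go on to the product side. I look at the same two distances from C4 again: at 96% of the stretch of the path in which the bonds change the electronic energy at B3LYP-D3(BJ)/def2-SVP in the gas phase is 36.7 kcal/mol above the minimum at the reactant end of the path, with C4-C6 at 1.83 Å (bond order 0.80), C4-C5 at 2.54 Å (0.01).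

What about the profile as a whole? The blind forecast that the path would run in one stage holds: the path runs in one stage.

One question is left, the sequence of the two bonds at C4. Each bond has its own midpoint. For the old bond, C4-C5 reaches half of its change at 45% of the stretch of the path in which the bonds change. For the new bond, C4-C6 reaches half of its change at 68% of that stretch. As to the sequence, the blind forecast that C4-C5 would change before C4-C6 along the path has the numbers leaning in its favour: they put C4-C5 ahead, though not by enough on every measure for a firm call.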